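`C=C/[CH:8]=[N+:4](\C)[CH2-:3].CO[C:6]#[C:5]C`

Let's start with the bonds, class: two have to be made, C8-C5 and C3-C6, and you can read both off the methoxy member as drawn, `C=C/[CH:8]=[N+:4](\C)[CH2-:3].CO[C:6]#[C:5]C>>C=C[C@@H:8]1[N:4](C)[CH2:3][C:6](OC)=[C:5]1C`. What about bonds that go? No bond breaks outright in this drawing. C8-N4 drops to a single bond, and C5-C6 starts as a triple bond and ends as a double bond.

Now look at the pieces one by one. Take `C=C/[CH:8]=[N+:4](\C)[CH2-:3]`. C3 is a methylene end, drawn with a minus sign. N4 is drawn with a plus sign and carries a methyl group. C8 is doubly bonded to N4 and carries a vinyl group. This molecule is the same in all four members. Its companion is an alkyne, `CO[C:6]#[C:5]C`, with a methyl group on C5 and the methoxy group on C6. At the transition state the reacting atoms form a ring of five atoms: C3, N4, C8, C5 and C6. You meet that ring again in the product, `C=C[C@H:8]1[C:5](C)=[C:6](OC)[CH2:3][N:4]1C`, where C5 and C6 share a double bond and C8 still carries the vinyl group.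

What changes from member to member? One thing, the group on C6. Here are the other three alkynes: `CS[C:6]#[C:5]C` for the methylthio member, `C[C:5]#[C:6]CO` for the hydroxymethyl member and `C[C:5]#[C:6]C(F)(F)F` for the trifluoromethyl member. Some of these strings run the other way round, and you should go by the labels. In every one of them C6 is the carbon that bonds to C3, and C5 is the carbon that bonds to C8.

How do the members group? Ask which atom is bonded directly to C6. In the methoxy member it is oxygen, and in the methylthio member it is sulfur. In the hydroxymethyl and trifluoromethyl members it is carbon, and that carbon carries a hydroxyl group in one case and three fluorines in the other. You have two pairs, then. Where does the change stand relative to the reaction? Right on a reacting atom. Everything else stays as drawn: the methyl group on C5, the methyl group on N4, the vinyl group on C8.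

That leaves two questions open. How high is the barrier in each member? And which other quantity changes along with it from member to member? We will take those quantities one at a time: the reaction energy, then the two new bonds, then the atoms of the ring.

For all of this we need energies, and there is one convention to settle: here the level is ωB97M-V/def2-TZVP//B3LYP-D3(BJ)/def2-SVP in the gas phase, energies are told in electronic energy and a barrier is measured from the separated molecules, save where something else is named. The calculation lines up the four members in rising order of the barrier in electronic energy above the separated molecules at ωB97M-V/def2-TZVP//B3LYP-D3(BJ)/def2-SVP in the gas phase: the trifluoromethyl member, -4.7 kcal/mol; the methylthio member, -1.4 kcal/mol; the hydroxymethyl member, 0.4 kcal/mol, and the methoxy member, 0.7 kcal/mol, about the same. A minus sign on a barrier says that the saddle point stands beneath the starting molecules on this energy scale. Across the series the calculation spans a range of 5.4 kcal/mol between the lowest and the highest value of the barrier in electronic energy above the separated molecules at ωB97M-V/def2-TZVP//B3LYP-D3(BJ)/def2-SVP in the gas phase in the series.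

Now the reaction energies. You can read them off from start to product, in rising order of the reaction energy in electronic energy between the separate, relaxed molecules of the two sides at ωB97M-V/def2-TZVP//B3LYP-D3(BJ)/def2-SVP in the gas phase: the methoxy member, -90.8 kcal/mol; the trifluoromethyl member, -87.7 kcal/mol; the methylthio member, -83.6 kcal/mol, and the hydroxymethyl member, -83.4 kcal/mol, about the same. Does the reaction energy go along with the barrier here?

Among the four members, in two of the four pairs that differ in both, the lower barrier in electronic energy above the separated molecules at ωB97M-V/def2-TZVP//B3LYP-D3(BJ)/def2-SVP in the gas phase goes with the lower reaction energy between the separate, relaxed molecules of the two sides, in the other two with the higher: the two do not go one way together; in one further pair the barrier differs though the reaction energy does not.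

Turn now to the geometry of the saddle point. Two new bonds are on their way there, and you want to know how long each one still is. In the optimised structures, in rising order of the length of C8-C5 at the transition state: the methylthio member, 2.56 Å, and the hydroxymethyl member, 2.58 Å, about the same; the trifluoromethyl member, 2.70 Å; the methoxy member, 2.79 Å. The other new bond comes out in rising order of the length of C3-C6 at the transition state: the methoxy member, 2.34 Å, and the hydroxymethyl member, 2.35 Å, about the same; the methylthio member, 2.39 Å; the trifluoromethyl member, 2.44 Å.

A length is one measure of a bond on its way, and we are about to use others. Two words need defining at this point: by bond order is meant the Wiberg bond order in the IAO basis, by charge the IAO charge, at B3LYP-D3(BJ)/def2-SVP. Where on the path does the saddle point lie? In the calculation, the transition state is early in all four members. Is one of the two new bonds ahead of the other? Two members give a plain answer: at the transition state of the trifluoromethyl member, C3-C6 and C8-C5 are about equally far along, and at the transition state of the methylthio member, C3-C6 and C8-C5 are about equally far along.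

The atoms of the ring come next. Start on the two ends of the common molecule, where the calculation shows C8 with a charge of -0.13 e at the transition state of the methoxy member next to C3 with a charge of -0.27 e. Beside those stand C8 with a charge of -0.13 e at the transition state of the trifluoromethyl member and C3 with a charge of -0.27 e.

Now cross over to the alkyne. C6 bears the group that changes. Its computed values stand in rising order of the charge on C6 at the transition state: the methylthio member, -0.26 e; the trifluoromethyl member, -0.17 e; the hydroxymethyl member, -0.12 e; the methoxy member, 0.08 e. Does the charge on C6 go along with the barrier?

Among the four members, in four of the five pairs that differ in both, the lower barrier in electronic energy above the separated molecules at ωB97M-V/def2-TZVP//B3LYP-D3(BJ)/def2-SVP in the gas phase goes with the more negative charge on C6 at the transition state, in the other one with the more positive.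

Next comes C5, the neighbour of C6. The calculation arranges the members in rising order of the charge on C5 at the transition state: the methoxy member, -0.17 e; the methylthio member, -0.10 e, and the hydroxymethyl member, -0.08 e, about the same; the trifluoromethyl member, -0.01 e. Does the charge on C5 go along with the barrier?

Among the four members, in every pair that differs in both, the lower barrier in electronic energy above the separated molecules at ωB97M-V/def2-TZVP//B3LYP-D3(BJ)/def2-SVP in the gas phase goes with the less negative charge on C5 at the transition state; in one further pair the barrier differs though that charge does not.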